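`C[CH:2]1O[CH:9]1[CH3:6].O=C[CH:8]=[O:7]`

A methyl group on C2 and a formyl group on C8 sit next to the reacting atoms in `C[CH:2]1O[CH:9]1[CH3:6].O=C[CH:8]=[O:7]>>C[CH:2](O[CH:9]=[CH2:6])[CH:8](C=O)[OH:7]`. What changes in this step is this: a carbon-carbon bond forms, a hydrogen-oxygen bond forms, a carbon-carbon bond breaks, a carbon-hydrogen bond breaks, a carbon-carbon single bond becomes a double bond and a carbon-oxygen double bond becomes a single bond; the class of this step holds steps that start from two molecules, taken from a public data set and computed anew, that share one pattern of such changes with it. The class takes in which changing bonds share an atom and leaves out all else in a structure; in size the members go up to 10 non-hydrogen atoms.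

What are the two molecules? One is an epoxide, a three-membered ring of C2, C9 and one oxygen, with a methyl group and a hydrogen on each ring carbon. The methyl carbon on C9 is C6, and H6 is one of its hydrogens. The other molecule is glyoxal, two aldehyde groups joined carbon to carbon: C8 bears one hydrogen, the double bond to O7 and the formyl group.

Which bonds change, and between which atoms? C2-C8 forms and joins an epoxide carbon to an aldehyde carbon. C9-C2 breaks, so the epoxide opens at its carbon-carbon bond. C6-H6 breaks and O7-H6 forms, which carries H6 from the methyl carbon to the aldehyde oxygen. C9-C6 rises to a double bond, and C8-O7 drops to a single bond. At the saddle point the reacting atoms C2, C8, O7, H6, C6 and C9 form a ring of six atoms.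

What is new in the product? It is an open chain, with a vinyl ether oxygen on C2 and a hydroxyl group on C8.

Electronic energies in the gas phase, barriers from the separated molecules; both levels on geometries from B3LYP-D3(BJ)/def2-SVP. This step's barrier is 45.7 kcal/mol at B3LYP-D3(BJ)/def2-SVP and 54.6 kcal/mol at ωB97M-V/def2-TZVP: it moves by +8.9 kcal/mol. Over 48 steps of the class, computed alike, that change has a median of +9.4 kcal/mol; its middle eight tenths run from +6.9 kcal/mol to +11.7 kcal/mol: this step lies inside that span. For a next step computed alike expect the barrier at ωB97M-V/def2-TZVP within 2.5 kcal/mol of its barrier at B3LYP-D3(BJ)/def2-SVP plus the class's median: the sum lay that near in eight of ten or more of the steps counted. With nothing added this step's barriers at B3LYP-D3(BJ)/def2-SVP and at ωB97M-V/def2-TZVP lie 8.9 kcal/mol apart; once the median is added the distance is 0.5 kcal/mol (the sum: 55.1 kcal/mol): within the allowance. This step is itself among the 48 steps counted.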